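A: Bonds to make and break in `c1(OC[CH:7]=[CH2:8])[c:3]c(C2CCCCC2)nn1-c1ncccc1>>c1(C2CCCCC2)nn(-c2ncccc2)c2OC[CH:7][CH2:8][c:3]12`: C8-C3 forms, and no bond is drawn as breaking. C8-C7 becomes single.

B: What sits at those atoms?

A: C3 is the carbon drawn with the unpaired electron, in a five-membered ring with two nitrogens. One of its ring neighbours carries the cyclohexyl group, the other the oxygen that ties on the allyl group. C8 is the terminal methylene of that allyl group, and C7 is the carbon between C8 and the methylene on the oxygen.

A: The drawing shows a closure of a six-membered ring by an aryl radical onto an allyl group.

B: Which atom carries the unpaired electron in the product?

A: C7, as drawn.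

B: Then two questions for the transition state. How close do C8 and C3 come there, and how much of the change in C8-C7 shows?

A: The computed saddle point has C8-C3 of length 2.41 Å in the transition structure, and C8-C7 at 1.34 Å at the saddle point.

B: And the same bonds on either side of it?

A: Computed, there is C8-C7 at 1.32 Å at the reactant end. Beside it stand C8-C3 at 1.50 Å at the end of the path and C8-C7 at 1.49 Å at the product end of the path.

B: How high is the step, then?

A: For the energies, barriers count from the path's first minimum, in gas-phase electronic energy. Behind energies and coordinates stands OrbMol v2, a neural network potential.

B: And the height?

A: The computation finds a 3.5 kcal/mol barrier. A single starting conformer stands behind the barrier.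

B: Where does the step finish?

A: The step comes out with a reaction energy of -46.4 kcal/mol, from start to end of the path. The potential stands in for ωB97M-V with def2-TZVPD.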